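In the reaction `C/[C:9](=[CH:6]/[C:7](c1ccc([N+](=O)[O-])cc1)=[O:5])[O:1][SiH3:3]>>C[C:9](/[CH:6]=[C:7](/c1ccc([N+](=O)[O-])cc1)[O:5][SiH3:3])=[O:1]`, the silyl group sits on O1, and O1 stands on C9, which also carries a methyl group. C9 is double-bonded to C6, a carbon with one hydrogen that joins C9 to C7. C7 carries a para-nitrophenyl ring and is double-bonded to O5. A path of bonds from O1 through C9, C6 and C7 therefore reaches O5. On the right-hand side, O5 holds the silyl group and O1 is a carbonyl oxygen on C9. The step drawn here, read from left to right, is a 1,5-shift of a silyl group between the two oxygens of a silyl enol ether of a 1,3-dicarbonyl compound. O5-Si3 forms and O1-Si3 breaks. In the same step, C9-O1 rises to a double bond and C7-C6 rises to a double bond. O5-C7 drops to a single bond and C6-C9 drops to a single bond.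

How high is the barrier of this step? How far does that number move when the kind of energy or the method is varied? The level is ωB97M-V/def2-TZVP//B3LYP-D3(BJ)/def2-SVP in the gas phase and the energies are given in electronic energy, unless something else is named; a barrier is counted from the reactant at its lowest located minimum. On this footing the step has a barrier in electronic energy above the reactant at its lowest located minimum at ωB97M-V/def2-TZVP//B3LYP-D3(BJ)/def2-SVP in the gas phase that comes to 4.9 kcal/mol.

The same saddle point and the same minima also carry other kinds of energy. Next comes a barrier in electronic energy with zero-point energy above the reactant at its lowest located minimum at ωB97M-V/def2-TZVP//B3LYP-D3(BJ)/def2-SVP in the gas phase that comes to 4.6 kcal/mol. The ladder continues with a barrier in enthalpy above the reactant at its lowest located minimum at ωB97M-V/def2-TZVP//B3LYP-D3(BJ)/def2-SVP in the gas phase that comes to 4.2 kcal/mol. Its next rung is a barrier in free energy (harmonic, 1 atm) above the reactant at its lowest located minimum at ωB97M-V/def2-TZVP//B3LYP-D3(BJ)/def2-SVP in the gas phase that comes to 5.9 kcal/mol. A different treatment of the vibrations leads to a barrier in free energy (low modes after Grimme, 1 atm) above the reactant at its lowest located minimum at ωB97M-V/def2-TZVP//B3LYP-D3(BJ)/def2-SVP in the gas phase that comes to 5.3 kcal/mol. The standard state is the last item to vary. The standard state of a free energy is the reference state to which every species is referred, and for dissolved species that reference is a fixed concentration. With the vibrations treated harmonically, the step then has a barrier in free energy (harmonic, 1 M) above the reactant at its lowest located minimum at ωB97M-V/def2-TZVP//B3LYP-D3(BJ)/def2-SVP in the gas phase that comes to 5.9 kcal/mol. The other treatment of the vibrations ends at a barrier in free energy (low modes after Grimme, 1 M) above the reactant at its lowest located minimum at ωB97M-V/def2-TZVP//B3LYP-D3(BJ)/def2-SVP in the gas phase that comes to 5.3 kcal/mol.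

The geometries can also stay as they are while the method changes. With the saddle point and the minima on both sides kept as optimised at B3LYP-D3(BJ)/def2-SVP, the barrier in electronic energy above the reactant at its lowest located minimum in the gas phase comes to 4.8 kcal/mol at B3LYP-D3(BJ)/def2-SVP, 4.4 kcal/mol at B3LYP/6-31G(d), 3.6 kcal/mol at PBE0-D3(BJ)/def2-SVP, 6.3 kcal/mol at ωB97X-D/6-311+G(d,p) and 4.9 kcal/mol at ωB97M-V/def2-TZVP. Three shifts can be read against the method of the geometries. Of these, going from B3LYP-D3(BJ)/def2-SVP to B3LYP/6-31G(d)//B3LYP-D3(BJ)/def2-SVP, in electronic energy in the gas phase, moves the barrier, counted from the reactant at its lowest located minimum, by 0.4 kcal/mol, which counts as about the same. Then, going from B3LYP-D3(BJ)/def2-SVP to PBE0-D3(BJ)/def2-SVP//B3LYP-D3(BJ)/def2-SVP, in electronic energy in the gas phase, lowers the barrier, counted from the reactant at its lowest located minimum, by 1.2 kcal/mol. Lastly, going from B3LYP-D3(BJ)/def2-SVP to ωB97X-D/6-311+G(d,p)//B3LYP-D3(BJ)/def2-SVP, in electronic energy in the gas phase, raises the barrier, counted from the reactant at its lowest located minimum, by 1.5 kcal/mol.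

Where does the step lead? The path has a reaction energy of 0.2 kcal/mol in electronic energy between the minima at the two ends of the path at ωB97M-V/def2-TZVP//B3LYP-D3(BJ)/def2-SVP in the gas phase. The geometry's own method yields a reaction energy of 0.3 kcal/mol in electronic energy between the minima at the two ends of the path at B3LYP-D3(BJ)/def2-SVP in the gas phase.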